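Which bonds are made and broken in the step `COC(=O)[C@@:2]12[C@@H]([Se]C)C[C@@H:9]([CH:1]=[CH:5]1)[O:8][C:3]2=O>>COC(=O)[C:2]1=[CH:5][CH:1]=[CH:9]C[C@@H]1[Se]C.O=[C:3]=[O:8]`? As drawn, from left to right, this step is a retro-Diels-Alder loss of carbon dioxide from the bicyclic adduct of a 2-pyrone and an alkene. The bonds to be broken are C2-C3 and C9-O8, two in all, and no pair of atoms that stood apart in the reactant becomes bonded. The reactant, `COC(=O)[C@@:2]12[C@@H]([Se]C)C[C@@H:9]([CH:1]=[CH:5]1)[O:8][C:3]2=O`, is one molecule with two bridgehead carbons, C2 and C9, linked by three bridges of two atoms each. One bridge is the lactone unit: C3, which carries the carbonyl oxygen and is bonded to C2, and O8, the ring oxygen bonded to C9. The second bridge is the alkene, with C5 on C2 and C1 on C9, each carrying one hydrogen. The third bridge is a methylene group on C9 and, on C2, a ring carbon that carries the methylseleno group. C2 has no hydrogen: its fourth bond goes to the methyl ester group. C9 carries one hydrogen. Both bonds that break belong to the lactone bridge, which leaves as carbon dioxide, `O=[C:3]=[O:8]`, and O8-C3 rises to a double bond. In the carbon ring that remains, C2-C5 rises to a double bond, C5-C1 drops to a single bond and C1-C9 rises to a double bond. The product `COC(=O)[C:2]1=[CH:5][CH:1]=[CH:9]C[C@@H]1[Se]C` is a six-membered carbon ring whose new feature is this pair of double bonds, joined through C5-C1, with the methyl ester group now on an alkene carbon. B3LYP-D3(BJ)/def2-SVP for energies, geometries and harmonic frequencies alike, an ideal gas at 298.15 K and 1 atm; in this class one molecule passes through the saddle point, and barriers count from the reactant at its lowest located minimum. To reach a free energy of activation the electronic barrier is corrected for zero-point energy, for thermal enthalpy and, through minus the temperature times its change, for entropy. In free energy the barrier of this step reads 25.5 kcal/mol, in electronic energy 28.3 kcal/mol: they differ by the correction, -2.8 kcal/mol. Taken alone the entropy term amounts to -0.7 kcal/mol; with one molecule, translation is kept and rotation nearly so, and what changes is vibration. Over 244 counted steps of the class: a median correction of -3.0 kcal/mol, -3.5 kcal/mol to -2.6 kcal/mol for four in five; this step's correction lies inside that range. For a further step of the class: its electronic barrier less 3.0 kcal/mol, margin 0.5 kcal/mol: enough in at least four of five counted steps. Here: 28.3 kcal/mol less 3.0 kcal/mol leaves 25.3 kcal/mol, against 25.5 kcal/mol computed: 0.2 kcal/mol apart, inside the margin. This step's electronic barrier is better taken from ωB97M-V/def2-TZVP, which on the same geometries gives 35.6 kcal/mol.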